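`C/[N:6]=[N+:4](\C)[N-:7]c1cc(F)cc(F)c1.Br[C:9]#[CH:8]>>C[N:6]1[N:4](C)[N:7](c2cc(F)cc(F)c2)[CH:8]=[C:9]1Br`

`C/[N:6]=[N+:4](\C)[N-:7]c1ccccc1.Br[C:9]#[CH:8]>>C[N:6]1[N:4](C)[N:7](c2ccccc2)[CH:8]=[C:9]1Br`

Taken from left to right as drawn, the one reaction is a 1,3-dipolar cycloaddition of an azimine to an alkyne and so is the other.

Both the 3,5-difluorophenyl member and the phenyl member have the same alkyne on the left-hand side, with bromine on C9 and hydrogen on C8. Beside it in each reaction stands an azimine, an open chain of three nitrogen atoms: N6 carries a methyl group, the central N4 carries a methyl group and a formal positive charge, and N7 carries a formal negative charge and an aryl group. The right-hand side of each reaction holds one neutral molecule, with a five-membered ring made up of N6, N4, N7, C8 and C9. Two bonds form, N6-C9 and N7-C8, and they join the two ends of the nitrogen chain to the two alkyne carbons. No connection between atoms is gone: N6-N4 drops to a single bond, the triple bond C9-C8 drops to a double bond, and the formal charges on N4 and N7 disappear.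

One group separates the two members, the group on N7: 3,5-difluorophenyl in the 3,5-difluorophenyl member, phenyl in the phenyl member. On the left-hand side it is bonded to N7, the negatively charged end of the chain; on the right-hand side it is bonded to N7 as a ring atom, next to C8 and N4. The group thus stands directly on an atom that receives a new bond. The two fluorine atoms stand further off, on the two meta carbons of the aryl ring, on both sides of the reaction.

What is compared throughout is the electronic reaction energy in the gas phase; the structures of reactants and products were optimised once, at B3LYP-D3(BJ)/def2-SVP, and both levels use them; one definition serves both members: right-hand side less left-hand side, taken between the separate, relaxed molecules of the two sides; lower means more negative or less positive, and a lower member is named only where the two differ by more than 1.0 kcal/mol.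

The 3,5-difluorophenyl member has a reaction energy of -61.2 kcal/mol at B3LYP-D3(BJ)/def2-SVP, the phenyl member one of -71.4 kcal/mol, so that the phenyl member lies 10.2 kcal/mol lower.

For the reaction energy at ωB97M-V/def2-TZVP the calculation returns -62.3 kcal/mol for the 3,5-difluorophenyl member and -71.1 kcal/mol for the phenyl member, so that the phenyl member lies 8.8 kcal/mol lower.

The difference, the phenyl member's reaction energy less the 3,5-difluorophenyl member's, is what a formal exchange would cost or give: the phenyl member's reaction forwards together with the 3,5-difluorophenyl member's backwards.

Putting ωB97M-V/def2-TZVP in place of B3LYP-D3(BJ)/def2-SVP shifts the 3,5-difluorophenyl member's reaction energy by -1.1 kcal/mol and the phenyl member's by +0.3 kcal/mol; the difference between the two changes by 1.4 kcal/mol, from -10.2 kcal/mol to -8.8 kcal/mol.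

The count for this class covers 570 pairs built from 377 reactions: a pair's difference changes by a median of 1.1 kcal/mol, against 1.6 kcal/mol for a reaction energy alone, both as sizes; in eight pairs out of ten the change is 2.0 kcal/mol or less; a lower member can be named at B3LYP-D3(BJ)/def2-SVP in 447 pairs: at ωB97M-V/def2-TZVP the same member is lower in 417, the other in 1, and the call is too close in 29; that count includes this pair.

Given a further pair from this class, the difference at B3LYP-D3(BJ)/def2-SVP is kept as the estimate at ωB97M-V/def2-TZVP, with 2.0 kcal/mol either way covering eight cases out of ten; the ranking is kept in 417 of 447 ranked pairs; the 1.1 kcal/mol of a difference compares with 1.6 kcal/mol for a reaction energy on its own: larger, though not double; whether either level is right in itself, these counts do not say.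

Carried over unchanged, this pair's difference would be off by 1.4 kcal/mol, within the 2.0 kcal/mol allowed; and the phenyl member keeps the lower reaction energy from B3LYP-D3(BJ)/def2-SVP to ωB97M-V/def2-TZVP.

How often such an estimate holds was counted on some computed cases of the class; for further cases it may hold less often.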